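`[CH2:4]=[S+:9][O-:5].C[C:7](C)=[CH:6]C=O`

Two methyl groups sit on C7 and a formyl group on the neighbouring alkene carbon C6 in the reaction as drawn: `[CH2:4]=[S+:9][O-:5].C[C:7](C)=[CH:6]C=O>>C[C:7]1(C)[O:5][S:9][CH2:4][C@@H:6]1C=O`. The step drawn here, read from left to right, is a 1,3-dipolar cycloaddition of a sulfine (a thiocarbonyl oxide) to an alkene. On the left stand two molecules. The sulfine `[CH2:4]=[S+:9][O-:5]` has a methylene end at C4, doubly bonded to S9, which carries the positive formal charge; O5, singly bonded to S9, carries the negative one. The alkene `C[C:7](C)=[CH:6]C=O` is an unsaturated aldehyde with its double bond between C6 and C7. On the right stands one molecule, `C[C:7]1(C)[O:5][S:9][CH2:4][C@@H:6]1C=O`, a ring of five atoms with no formal charge on S9 or O5. Two bonds form: C4-C6 joins the methylene end to the carbon bearing the formyl group, and O5-C7 joins the oxygen to the carbon bearing the methyl groups. C4-S9 drops to a single bond, and C6-C7 drops to a single bond. C6 is drawn in the product as a stereocentre of one defined configuration. The geometries, the harmonic frequencies and the energies all come from one level, B3LYP-D3(BJ)/def2-SVP in the gas phase; for both reaction energies the reactant side's energy is taken off the product side's: a difference between the separate, relaxed molecules of the two sides; throughout this class two molecules become one; each species counts as an ideal gas at 1 atm, 298.15 K. A correction of +18.0 kcal/mol leads from this step's reaction energy of -42.2 kcal/mol in electronic energy to -24.2 kcal/mol in free energy. By itself the entropy term is +14.6 kcal/mol: of two molecules' translation and rotation only one molecule's is left in the product; the remaining +3.4 kcal/mol of the correction comes from zero-point energy and thermal enthalpy. Leaving the class aside and counting all 22,021 computed steps in which two molecules become one, none larger than 28 non-hydrogen atoms, +18.1 kcal/mol is the median correction, and from +16.1 kcal/mol to +19.7 kcal/mol lie four in five; so a step of no known class is estimated by its electronic reaction energy plus 18.1 kcal/mol, with 2.0 kcal/mol as the margin. That margin comes from the classes counted, most of them cycloadditions, and does not hold for every class: many steps that join two molecules add only about 15 kcal/mol. Counting this class alone, 512 steps give a median correction of +18.6 kcal/mol, four in five between +17.7 kcal/mol and +19.7 kcal/mol; this step lies inside that range. On a further step of the class the estimate of the reaction energy in free energy is its electronic reaction energy plus 18.6 kcal/mol, give or take 1.1 kcal/mol, that range's farthest reach from its median; neither margin says how accurate a reaction energy is at this level: each measures the spread of the correction. The coarser rule, worked on this step, gives -24.1 kcal/mol where the calculation has -24.2 kcal/mol: 0.1 kcal/mol apart, inside the coarser rule's margin of 2.0 kcal/mol. The class's rule, worked likewise: -42.2 kcal/mol plus 18.6 kcal/mol gives -23.6 kcal/mol, 0.6 kcal/mol from the computed -24.2 kcal/mol, inside the class's margin of 1.1 kcal/mol; here the coarser rule comes nearer. Oxidised sulfur needs a larger basis than def2-SVP. With the geometries unchanged, a better level, ωB97M-V/def2-TZVP, gives this step an electronic reaction energy of -35.5 kcal/mol.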